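`C[C:8](C)=[N+:1]=[N-:9].CCO[CH:6]=[C:2](C)C>>CCO[C@@H:6]1[N:9]=[N:1][C:8](C)(C)[C:2]1(C)C`
`C[C:8](C)=[N+:1]=[N-:9].COC[CH:6]=[C:2](C)C>>COC[C@H:6]1[N:9]=[N:1][C:8](C)(C)[C:2]1(C)C`

Each of the two reactions drawn here, read from left to right, is a 1,3-dipolar cycloaddition of a diazo compound to an alkene.

One group is swapped and the rest of both drawings is identical: C6 of the alkene carries an ethoxy group in the ethoxy member and a methoxymethyl group in the methoxymethyl member. In the ethoxy member the group's oxygen is bonded straight to C6; in the methoxymethyl member a methylene carbon stands between C6 and that oxygen. Either way the changed group sits on a reacting atom, one that gains a bond. C6 also bears one hydrogen, and its double-bond partner C2 bears two methyl groups. The other molecule is the same in both reactions: a diazo compound with two methyl groups on C8 and the chain C8, N1, N9, a formal plus charge on N1 and a formal minus charge on N9. Two bonds form, C8-C2 and N9-C6, and no bond breaks as drawn. C8-N1 drops to a single bond, and so does C2-C6. Each product is a five-membered ring of C8, N1, N9, C6 and C2, with a double bond between N1 and N9. C8 and C2 are neighbouring ring carbons, each holding two methyl groups, and C6 holds the hydrogen and the changed group.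

For either member a barrier is the height above the separated molecules; no lower barrier is named where the two lie within 1.0 kcal/mol; both levels use one set of geometries, optimised at B3LYP-D3(BJ)/def2-SVP; the barriers are given in electronic energy, in the gas phase. The ethoxy member comes to a barrier of 14.3 kcal/mol at B3LYP-D3(BJ)/def2-SVP, the methoxymethyl member to one of 10.7 kcal/mol; the gap is 3.6 kcal/mol, and the lower barrier is the methoxymethyl member's. At B3LYP-D3(BJ)/def2-TZVP the calculation gives 17.6 kcal/mol for the ethoxy member and 15.2 kcal/mol for the methoxymethyl member; between the two lies a gap of 2.4 kcal/mol, the methoxymethyl member being the lower. The barriers move by +3.3 kcal/mol for the ethoxy member and by +4.5 kcal/mol for the methoxymethyl member between B3LYP-D3(BJ)/def2-SVP and B3LYP-D3(BJ)/def2-TZVP; with its sign, as the methoxymethyl member's barrier less the ethoxy member's, the gap reads -3.6 kcal/mol and then -2.4 kcal/mol: a move of 1.2 kcal/mol. For the 144 pairs counted in this class, which 164 reactions make up, the sizes of the moves have these medians: 2.4 kcal/mol for a barrier, 0.3 kcal/mol for a gap; for eight of ten gaps the move is 0.7 kcal/mol or less; of the 120 pairs with a called gap at B3LYP-D3(BJ)/def2-SVP the order is the same at B3LYP-D3(BJ)/def2-TZVP for 115, the other way round for none and too close to call for 5; the class's count takes in this pair too. If a further pair of this class is in question, take the gap at B3LYP-D3(BJ)/def2-SVP as the estimate of the gap at B3LYP-D3(BJ)/def2-TZVP, usually to within 0.7 kcal/mol; a barrier by itself moves by 2.4 kcal/mol in the median, at least twice as far as a gap (0.3 kcal/mol); how true either level is lies outside these numbers. The gap of this pair moves by 1.2 kcal/mol, which lies beyond the 0.7 kcal/mol that covers eight cases of ten; the pair's order holds: the methoxymethyl member has the lower barrier at B3LYP-D3(BJ)/def2-SVP and at B3LYP-D3(BJ)/def2-TZVP.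

How often such an estimate holds was counted on some computed cases of the class; for further cases it may hold less often.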